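`C=[CH:1]C.C[C:7](=O)[NH2:5]`

A methyl group and a methylene end flank C1 in `C=[CH:1]C.C[C:7](=O)[NH2:5]>>C=[C:1](C)[C:7](C)=O.[NH3:5]`, and a methyl group and a carbonyl oxygen sit on C7. What changes in this step is this: a carbon-carbon bond forms, a hydrogen-nitrogen bond forms, a carbon-hydrogen bond breaks and a carbon-nitrogen bond breaks; the class of this step holds steps that start from two molecules, taken from a public data set and computed anew, that share one pattern of such changes with it. The class takes in which changing bonds share an atom and leaves out all else in a structure; in size the members go up to 10 non-hydrogen atoms.

Which molecules meet here? One is propene, `C=[CH:1]C`, and C1 is its middle carbon, the one that bears H1. The other is acetamide, `C[C:7]([NH2:5])=O`, with C7 as its carbonyl carbon and N5 as its amino nitrogen, which carries two hydrogens of its own.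

Which bonds change, and between which atoms? On propene, C1-H1 breaks. On acetamide, C7-N5 breaks. C7-C1 forms between the two carbon skeletons, and N5-H1 forms between the amino nitrogen and the hydrogen from C1.

What do the reacting atoms make at the saddle point? There C1, C7, N5 and H1 form a ring of four atoms.

What is new in the products? The ketone `C=[C:1](C)[C:7](C)=O` has its carbonyl carbon C7 bonded to the alkene carbon C1, and N5 now bears the former H1 in ammonia, `N`.

Both barriers are electronic energies in the gas phase, counted from the separated molecules, on geometries from B3LYP-D3(BJ)/def2-SVP. From M06-2X/def2-TZVP to ωB97M-V/def2-TZVP this step's barrier goes from 74.7 kcal/mol to 75.1 kcal/mol: by +0.4 kcal/mol. Of its class 130 steps are computed alike: for them that move has a median of 0.0 kcal/mol, and eight of ten lie between -0.9 kcal/mol and +0.5 kcal/mol: this step lies inside that span. A small median move, 0.0 kcal/mol: what counts on a next step of this class computed alike is the allowance, 0.9 kcal/mol around the barrier at M06-2X/def2-TZVP with the median added: it held in eight of ten or more of these steps. For this step the sum of 74.7 kcal/mol and the median is 74.7 kcal/mol; the barrier at ωB97M-V/def2-TZVP is 75.1 kcal/mol, 0.4 kcal/mol away, within the allowance; without the median the distance is 0.4 kcal/mol. The 130 steps counted include this step.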